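Question: how does the open chain `C/C(N)=N/C(O)=C(\C)O` close to the ring `CC1(N)N=C(O)C1(C)O`, how high is the climb, and what does the saddle point look like?

The forecaster thought at once of a ring closure joining the two ends of a conjugated chain of four atoms. The drawn structures show what that means. In the labelled reaction `C/[C:6](N)=[N:7]/[C:5](O)=[C:1](\C)O>>C[C:6]1(N)[N:7]=[C:5](O)[C:1]1(C)O`, C6 carries a methyl and an amino group, C1 carries a methyl and a hydroxyl group, and N7 and C5 lie between them. C1-C6 forms. C5-C1 drops to a single bond, C5-N7 rises to a double bond, and C6-N7 drops to a single bond. The product holds a ring of four atoms.

The forecaster reasoned that the open chain should be stabilised by delocalisation across its amino, imine and enol parts. It reasoned that the small ring would give this delocalisation up, and that both new ring carbons would become quaternary centres. The closure was therefore expected to cost energy. The forecaster argued that the donor groups might soften the climb somewhat, but it thought this effect secondary. A large barrier was expected on those grounds. The forecaster pictured the two ends rotating away from the chain's plane, and it thought that they would have to approach closely before the new bond counted for much. The saddle point should then look like the ring, and the forecaster concluded that it would lie late on the path.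

Now the calculation, beginning with geometry. At the saddle point the reacting atoms form a ring of four atoms, and the optimised structure has a C1-C6 distance of 2.26 Å at the transition state. On that separation, the forecast of 2.15 Å for C1-C6 was 0.11 Å too short, which counts as a hit. The ring itself ends with a C1-C6 distance of 1.60 Å at the product end of the path.

The energies need a convention: unless something else is named, an energy here is an electronic energy at ωB97M-V/def2-TZVP on geometries from B3LYP-D3(BJ)/def2-SVP in the gas phase, and a barrier is counted from the minimum at the reactant end of the path. The climb from the open chain comes out as a 43.7 kcal/mol barrier in electronic energy above the minimum at the reactant end of the path at ωB97M-V/def2-TZVP//B3LYP-D3(BJ)/def2-SVP in the gas phase. The blind forecast of 40.0 kcal/mol for the barrier in electronic energy above the minimum at the reactant end of the path at ωB97M-V/def2-TZVP//B3LYP-D3(BJ)/def2-SVP in the gas phase was 3.7 kcal/mol too low. Across the whole step the calculation finds a reaction energy of 2.3 kcal/mol in electronic energy between the minima at the two ends of the path at ωB97M-V/def2-TZVP//B3LYP-D3(BJ)/def2-SVP in the gas phase.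

What remains is how far the bonds have come at the top. For this, charges are IAO charges and bond orders are Wiberg bond orders in the IAO basis, at B3LYP-D3(BJ)/def2-SVP. The new bond appears as C1-C6 with a bond order of 0.40 at the transition state, and C1-C6 has covered 43% of the way to its product bond order. The three bonds of the old chain stand at C5-C1 with a bond order of 1.17, C5-N7 with a bond order of 1.51 and C6-N7 with a bond order of 1.20. Also, along the path the bonds change in one stage. As to where the saddle point lies on the path, the blind forecast that the transition state would be late does not hold: this is a central transition state.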